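Start with the groups in `O=[N+]([O-])c1ccc([C:8]#[N+:5][O-:3])cc1.C[C:4]#[C:9]Br>>C[c:4]1[c:8](-c2ccc([N+](=O)[O-])cc2)[n:5][o:3][c:9]1Br`: C8 of the nitrile oxide carries a nitrophenyl ring, C4 of the alkyne carries a methyl group, and C9 carries a bromine. N5 and O3 complete the dipole on the other side of C8.

The step drawn here, read from left to right, is a 1,3-dipolar cycloaddition of a nitrile oxide to an alkyne.

Two bonds form, C8-C4 and O3-C9, and they close a five-membered ring of C8, N5, O3, C9 and C4.

What should those groups do to the climb? The forecaster reasoned that the nitro group would pull electron density out of the nitrile oxide and make C8 more electrophilic. It reasoned that the bromine would polarize the alkyne and leave C4 the more nucleophilic end. The forecaster judged that the orbital gap between the partners should be moderate. The forecaster thought that this addition should be easy and need only mild bending of both partners. It expected some extra cost because the methyl group would have to bend away and the bromine would sit near the forming carbon-oxygen bond.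

On the energy of the whole step, the forecaster reasoned that two pi bonds would become two sigma bonds. It thought that the new ring and its conjugation with the nitroaryl group would add to the gain. The forecaster concluded that the step should run strongly downhill.

Now for the numbers. For everything that follows, energies are given in electronic energy at ωB97M-V/def2-TZVP//B3LYP-D3(BJ)/def2-SVP in the gas phase and a barrier is counted from the separated molecules, unless something else is named. The calculation gives an 18.2 kcal/mol barrier in electronic energy above the separated molecules at ωB97M-V/def2-TZVP//B3LYP-D3(BJ)/def2-SVP in the gas phase. The blind forecast of 13.0 kcal/mol for the barrier in electronic energy above the separated molecules at ωB97M-V/def2-TZVP//B3LYP-D3(BJ)/def2-SVP in the gas phase lies 5.2 kcal/mol under the calculated value.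

The other starting point is the complex that the two molecules form. From there the saddle point stands at a 23.9 kcal/mol barrier in electronic energy above the complex of the two partners at ωB97M-V/def2-TZVP//B3LYP-D3(BJ)/def2-SVP in the gas phase.

Next, keep the geometries and change only the method. On the geometries optimised at B3LYP-D3(BJ)/def2-SVP, the saddle point's and those of the minima on both sides, the barrier in electronic energy above the separated molecules in the gas phase comes to 14.8 kcal/mol at B3LYP-D3(BJ)/def2-SVP, 20.1 kcal/mol at B3LYP/6-31G(d), 12.7 kcal/mol at B3LYP-D3(BJ)/6-31G(d) and 18.2 kcal/mol at ωB97M-V/def2-TZVP. Take the level that made the geometries as the reference. Against that reference, one of the other B3LYP methods moves the barrier up and one moves it down. In the first case, set against B3LYP-D3(BJ)/def2-SVP, B3LYP/6-31G(d)//B3LYP-D3(BJ)/def2-SVP raises the barrier, counted from the separated molecules, by 5.3 kcal/mol; both barriers are in electronic energy in the gas phase. In the second, set against B3LYP-D3(BJ)/def2-SVP, B3LYP-D3(BJ)/6-31G(d)//B3LYP-D3(BJ)/def2-SVP lowers the barrier, counted from the separated molecules, by 2.1 kcal/mol; both barriers are in electronic energy in the gas phase.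

Solvent comes last: two solvents, each with two continuum models. With the first solvent, going from the gas phase to a conductor-like polarizable continuum model of acetonitrile at B3LYP-D3(BJ)/def2-SVP, in electronic energy, raises the barrier, counted from the separated molecules, by 1.1 kcal/mol, and going from the gas phase to the SMD (solvation model based on density) continuum model of acetonitrile at B3LYP-D3(BJ)/def2-SVP, in electronic energy, raises the barrier, counted from the separated molecules, by 1.2 kcal/mol. With the second, going from the gas phase to a conductor-like polarizable continuum model of toluene at B3LYP-D3(BJ)/def2-SVP, in electronic energy, moves the barrier, counted from the separated molecules, by 0.7 kcal/mol: the two values count as about the same, and going from the gas phase to the SMD (solvation model based on density) continuum model of toluene at B3LYP-D3(BJ)/def2-SVP, in electronic energy, raises the barrier, counted from the separated molecules, by 1.6 kcal/mol.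

That leaves the place where the step leads. The path ends at a reaction energy of -80.3 kcal/mol in electronic energy between the minima at the two ends of the path at ωB97M-V/def2-TZVP//B3LYP-D3(BJ)/def2-SVP in the gas phase. The geometry's own level gives a reaction energy of -72.9 kcal/mol in electronic energy between the minima at the two ends of the path at B3LYP-D3(BJ)/def2-SVP in the gas phase. The two sides show a reaction energy of -85.9 kcal/mol in electronic energy between the separate, relaxed molecules of the two sides at ωB97M-V/def2-TZVP//B3LYP-D3(BJ)/def2-SVP in the gas phase. The blind forecast of -62.0 kcal/mol for the reaction energy in electronic energy between the separate, relaxed molecules of the two sides at ωB97M-V/def2-TZVP//B3LYP-D3(BJ)/def2-SVP in the gas phase lies 23.9 kcal/mol over the calculated value.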